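In `C/[N:4]=[CH:6]/[CH-:2][N+:1]#[C:9]c1ccccc1Cl>>C[n:4]1[cH:6][cH:2][n:1][c:9]1-c1ccccc1Cl`, one bond has to be made, C9-N4, and none has to break outright. C9 carries the chlorophenyl group and N4 carries the methyl group. C6-N4, drawn double in the reactant, and C9-N1, drawn triple, both end as bonds of the ring, while C2-C6, drawn single, gains double-bond character. Formal charges stand on C2, negative, and on N1, positive, and the product is drawn with none. The product holds a five-membered ring. The step drawn here, read from left to right, is a ring closure of a C-imidoyl nitrile ylide to an imidazole. How high is the saddle point between these two structures? Does its height stay one number when the kind of energy changes, and from which point is it counted?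

The setting, unless another is named: electronic energy, ωB97M-V/def2-TZVP//B3LYP-D3(BJ)/def2-SVP, the gas phase, with a barrier measured from the reactant at its lowest located minimum. For the bare electronic energy, the calculation gives the step a barrier that comes to 2.3 kcal/mol above the reactant at its lowest located minimum, in electronic energy at ωB97M-V/def2-TZVP//B3LYP-D3(BJ)/def2-SVP in the gas phase. The next kind of energy brings in the zero-point term, and the step then has a barrier that comes to 2.0 kcal/mol above the reactant at its lowest located minimum, in electronic energy with zero-point energy at ωB97M-V/def2-TZVP//B3LYP-D3(BJ)/def2-SVP in the gas phase. At B3LYP-D3(BJ)/def2-SVP in the gas phase, electronic energy with zero-point energy in place of electronic energy moves the barrier, counted from the reactant at its lowest located minimum, by 0.3 kcal/mol: the two values count as about the same. Enthalpy comes next, and the saddle point stands at a barrier that comes to 1.5 kcal/mol above the reactant at its lowest located minimum, in enthalpy at ωB97M-V/def2-TZVP//B3LYP-D3(BJ)/def2-SVP in the gas phase. At B3LYP-D3(BJ)/def2-SVP in the gas phase, enthalpy in place of electronic energy moves the barrier, counted from the reactant at its lowest located minimum, by 0.8 kcal/mol: the two values count as about the same. The step in free energy has a barrier that comes to 2.7 kcal/mol above the reactant at its lowest located minimum, in free energy (harmonic, 1 atm) at ωB97M-V/def2-TZVP//B3LYP-D3(BJ)/def2-SVP in the gas phase. With the low modes treated after Grimme, the computed value is a barrier that comes to 2.5 kcal/mol above the reactant at its lowest located minimum, in free energy (low modes after Grimme, 1 atm) at ωB97M-V/def2-TZVP//B3LYP-D3(BJ)/def2-SVP in the gas phase. At B3LYP-D3(BJ)/def2-SVP in the gas phase, free energy (low modes after Grimme, 1 atm) in place of electronic energy moves the barrier, counted from the reactant at its lowest located minimum, by 0.2 kcal/mol: the two values count as about the same.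

The standard state of a free energy for a dissolved species is the reference concentration at which that species is counted. A change of standard state gives the harmonic treatment a barrier that comes to 2.7 kcal/mol above the reactant at its lowest located minimum, in free energy (harmonic, 1 M) at ωB97M-V/def2-TZVP//B3LYP-D3(BJ)/def2-SVP in the gas phase. The Grimme treatment under that same standard state gives a barrier that comes to 2.5 kcal/mol above the reactant at its lowest located minimum, in free energy (low modes after Grimme, 1 M) at ωB97M-V/def2-TZVP//B3LYP-D3(BJ)/def2-SVP in the gas phase.

From where does the count start? The reactant `C/N=C/[CH-][N+]#Cc1ccccc1Cl` is a single molecule, so the count starts from that one species. The minimum at the reactant end of the path is a starting point of its own, and the calculation assigns from it a barrier that comes to 2.3 kcal/mol above the minimum at the reactant end of the path, in electronic energy at ωB97M-V/def2-TZVP//B3LYP-D3(BJ)/def2-SVP in the gas phase.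

What remains is where the step leads, the product `Cn1ccnc1-c1ccccc1Cl`. The step has a reaction energy that comes to -64.4 kcal/mol between the minima at the two ends of the path, in electronic energy at ωB97M-V/def2-TZVP//B3LYP-D3(BJ)/def2-SVP in the gas phase. The path shows a reaction energy that comes to -55.1 kcal/mol between the minima at the two ends of the path, in electronic energy at B3LYP-D3(BJ)/def2-SVP in the gas phase.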